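A: The forecaster could see the two sides of the reaction, the bonds that change, the level and the medium, and it could see no number of the calculation. The step as drawn is `C[N:6]1[C:7](=[O:1])[C:5](=O)[C:4](Cl)=[C:3]1c1ccccc1F>>C/[N:6]=[C:3](\c1ccccc1F)[C:4](Cl)=[C:5]=O.[C-:7]#[O+:1]`.

B: What does that amount to?

A: The step drawn here, read from left to right, is a loss of carbon monoxide from a pyrrole-2,3-dione to an imidoylketene.

B: And what can be read off the drawing?

A: The ring has five atoms: N6, C7, C5, C4 and C3. N6 carries a methyl group, C7 and C5 are neighbouring carbonyl carbons, C4 carries chlorine, and C3 carries the fluorinated aryl ring. N6-C7 and C7-C5 break, so C7 leaves with O1 as carbon monoxide. In the open chain that stays behind, N6-C3 rises to a double bond, C4-C3 drops to a single bond and C5-C4 rises to a double bond, while in the departing fragment C7-O1 rises to a triple bond.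

B: How did the forecaster reason about the two breaking bonds?

A: The forecaster reasoned that a bond between two carbonyl carbons would be a weak link. It expected C5 to take on ketene character as that bond stretched. The forecaster argued that N6-C7 would be an amide-type bond strengthened by the nitrogen lone pair. The forecaster expected C7-C5 to be stretched further than N6-C7 at the transition state.

B: And the height of the barrier?

A: The forecaster reasoned that breaking two ring bonds would be costly while ketene and imine would be only partly formed at the saddle point. It thought that the concerted stabilisation of the leaving carbon monoxide would lower that cost.

B: Where on the path did it put the saddle point?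

A: The forecaster pictured one bond well along and the other partway. It concluded that the conjugation of the product would not yet be established, and that the saddle point would sit midway between the two ends.

B: Now the calculation. Take the lengths one bond at a time, beginning with the bond to nitrogen.

A: The path starts with N6-C7 at 1.39 Å at the reactant end of the path and reaches N6-C7 at 2.16 Å at the transition state. The forecast of 1.75 Å for N6-C7 was 0.41 Å too short.

B: And the bond between the two carbonyl carbons?

A: The calculation has C7-C5 at 1.57 Å at the reactant end of the path and then C7-C5 at 2.31 Å at the transition state. The forecast of 2.05 Å for C7-C5 was 0.26 Å too short.

B: How high is the climb to that structure?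

A: Unless something else is named, an energy here is an electronic energy at ωB97M-V/def2-TZVP on geometries from B3LYP-D3(BJ)/def2-SVP in the gas phase, and a barrier is counted from the minimum at the reactant end of the path. The calculation gives a 47.4 kcal/mol barrier in electronic energy above the minimum at the reactant end of the path at ωB97M-V/def2-TZVP//B3LYP-D3(BJ)/def2-SVP in the gas phase. The blind forecast of 33.0 kcal/mol for the barrier in electronic energy above the minimum at the reactant end of the path at ωB97M-V/def2-TZVP//B3LYP-D3(BJ)/def2-SVP in the gas phase was 14.4 kcal/mol too low.

B: Where does the path end?

A: The step as drawn comes with a 33.8 kcal/mol reaction energy in electronic energy between the minima at the two ends of the path at ωB97M-V/def2-TZVP//B3LYP-D3(BJ)/def2-SVP in the gas phase.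

B: Is there an intermediate on the way?

A: The path runs in one stage.

B: What do the bonds and atoms look like at the saddle point?

A: The bond orders are of Wiberg's kind, in the IAO basis and the charges are IAO charges, at B3LYP-D3(BJ)/def2-SVP. The bond order of N6-C7 at the transition state, 0.27, is larger than that of C7-C5, 0.21. The open chain shows a bond order of 1.71 for N6-C3 at the transition state, a bond order of 1.49 for C5-C4 and a bond order of 1.11 for C4-C3. The departing fragment has a bond order of 2.36 for C7-O1.

B: And the two carbons that part company?

A: The computed path runs from a charge of 0.38 e on C7 at the reactant end of the path to a charge of 0.18 e on C7 at the transition state. Its neighbour runs from a charge of 0.30 e on C5 at the reactant end of the path to a charge of 0.43 e on C5 at the transition state.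

B: How far have the breaking bonds come by then?

A: N6-C7 has made 78% of its change in bond order, and C7-C5 has made 76% of its change in bond order. On average the two breaking bonds stand at 77% of their change in bond order. The blind forecast that the transition state would be central does not hold: the saddle point is late.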